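You asked: how high is the barrier of this shift, and what exactly does that number count from?

Let us start with the drawing: `CCC[C@@:6]([CH2:3]CC)([O-:2])[C:1](C)=[O:9]>>CCC[C:6](=[O:2])[C@:1](C)([CH2:3]CC)[O-:9]`. C6 carries the negatively charged oxygen O2 and two propyl chains, one of them joined through C3, and it is bonded to C1. C1 carries a methyl group and the doubly bonded oxygen O9. On the product side C3 is bonded to C1, O9 has the negative charge, and O2 is doubly bonded to C6. So C3-C1 forms and C6-C3 breaks, while O2-C6 rises to a double bond and C1-O9 drops to a single bond. As drawn, from left to right, this step is an alpha-ketol rearrangement of an alkoxide, a carbon group passing from the carbinol carbon to the carbonyl carbon. The propyl chain joined through C3 is the group that moves, and the methyl group on C1 and the other propyl chain on C6 stay where they are.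

What would one expect from the drawing alone? The forecaster reasoned that the shift would need a carbon-carbon single bond to break in part. It expected a primary alkyl group to migrate poorly and to give limited help by bridging. The forecaster thought the alkoxide and the neighbouring carbonyl would lower the cost considerably. It assumed that the surrounding medium would treat the minimum and the saddle point much alike. The forecaster reasoned that the two sides would nearly mirror each other as alkoxides beside ketones. It expected a propyl group on the new ketone to give slight extra stabilisation. It expected the differences to cancel roughly and to leave the balance leaning downhill.

Turning to the calculation, energies are given in electronic energy at ωB97M-V/def2-TZVP//B3LYP-D3(BJ)/ma-def2-SVP (with p functions on hydrogen) in a conductor-like polarizable continuum model of water, unless something else is named, and a barrier is counted from the reactant at its lowest located minimum; the geometries were optimised in that medium too. The calculation finds a barrier of 22.0 kcal/mol in electronic energy above the reactant at its lowest located minimum at ωB97M-V/def2-TZVP//B3LYP-D3(BJ)/ma-def2-SVP (with p functions on hydrogen) in a conductor-like polarizable continuum model of water for this shift. The blind forecast of 26.0 kcal/mol for the barrier in electronic energy above the reactant at its lowest located minimum at ωB97M-V/def2-TZVP//B3LYP-D3(BJ)/ma-def2-SVP (with p functions on hydrogen) in a conductor-like polarizable continuum model of water was 4.0 kcal/mol too high.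

That number depends on where the count begins. A second starting point is the minimum at the reactant end of the path. From there the same saddle point carries a barrier of 22.2 kcal/mol in electronic energy above the minimum at the reactant end of the path at ωB97M-V/def2-TZVP//B3LYP-D3(BJ)/ma-def2-SVP (with p functions on hydrogen) in a conductor-like polarizable continuum model of water.

The number also depends on the method applied to the fixed structures. On the level of theory, keeping the structures of the saddle point and of the minima on both sides as B3LYP-D3(BJ)/ma-def2-SVP (with p functions on hydrogen) gave them, the barrier in electronic energy above the reactant at its lowest located minimum in a conductor-like polarizable continuum model of water is 18.4 kcal/mol at B3LYP-D3(BJ)/ma-def2-SVP (with p functions on hydrogen), 20.9 kcal/mol at M06-2X/def2-TZVP, 21.5 kcal/mol at ωB97X-D/def2-TZVP and 22.0 kcal/mol at ωB97M-V/def2-TZVP.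

The last question is where the step leads. The path ends with a reaction energy in electronic energy between the minima at the two ends of the path at ωB97M-V/def2-TZVP//B3LYP-D3(BJ)/ma-def2-SVP (with p functions on hydrogen) in a conductor-like polarizable continuum model of water that comes to -1.2 kcal/mol. The same two minima show a reaction energy in electronic energy between the minima at the two ends of the path at B3LYP-D3(BJ)/ma-def2-SVP (with p functions on hydrogen) in a conductor-like polarizable continuum model of water that comes to -2.8 kcal/mol. The step also has a reaction energy in electronic energy between the separate, relaxed molecules of the two sides at ωB97M-V/def2-TZVP//B3LYP-D3(BJ)/ma-def2-SVP (with p functions on hydrogen) in a conductor-like polarizable continuum model of water that comes to -1.4 kcal/mol. On the balance between the two sides, the blind forecast of -1.0 kcal/mol for the reaction energy in electronic energy between the separate, relaxed molecules of the two sides at ωB97M-V/def2-TZVP//B3LYP-D3(BJ)/ma-def2-SVP (with p functions on hydrogen) in a conductor-like polarizable continuum model of water was 0.4 kcal/mol too high, which counts as a hit.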